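How high is the barrier for this step? Turn to the drawing, and keep your eye on the metal.

`[CoH:5]<-1(<-[C-]#[O+])(<-[CH2:2]=[CH:1]1[C@]1(COC(=O)[C@@]21OC(c1ccccc1)=CC2=O)C)(<-[C-]#[O+])<-[C-:3]#[O+]>>[Co:5](<-[C-]#[O+])(<-[C-]#[O+])([C@@H:1]([C@]1(C)[C@]2(C(=O)C=C(O2)c2ccccc2)C(OC1)=O)[CH3:2])<-[C-:3]#[O+]`

What sits on the metal? In the starting complex Co5 carries three carbon monoxide ligands. Co5 also carries H5 and holds the alkene C1-C2 side-on. C1 bears a quaternary carbon with a methyl group, part of a lactone ring that shares a carbon with a furanone ring carrying a phenyl group. What happens here is a hydride shift from cobalt to the end carbon of a bound alkene. C2-H5 forms, and Co5-H5 and Co5-C2 pass into an agostic contact. Behind both energies and geometries stands OrbMol v2, a neural network potential; OrbMol v2 was fitted to ωB97M-V/def2-TZVPD, and a small network taught at that level on similar steps corrected both geometries and energies. The complex was computed as a singlet at all three points. At the start C3 stands opposite H5 on Co5, and at the end it stands beside H5.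

The forecaster had the structures, the type of step, the method and a remark on the start, but no number. The forecaster reasoned that the three electron-withdrawing carbon monoxide ligands left the hydride weakly held and ready to migrate, and it judged that the ligand opposite H5 loosened Co5-H5 further. It expected the side-on alkene to turn until C2 approached H5, at some cost in its hold on the metal, with that turn merging into the insertion as one single climb. It reasoned that most of the barrier was the price of this alignment and of weakening the alkene's grip. The forecaster also judged that the large quaternary carbon on C1 crowded the carbonyls as C1 moved toward Co5, adding a few units to the barrier of a simple terminal alkene, while the same group helped slightly by stabilising positive character at C1 as the hydride reached the unhindered C2; that last premise is probably mistaken, since in such an insertion the carbon that ends on the metal usually gains negative character. It expected the electron-poor product to keep a stabilising contact between the new C2-H5 bond and the metal, leaving the step about level or mildly downhill, with a saddle early to central. It settled on a moderate barrier, with Co5-H5 only slightly stretched and C2-H5 still long at the saddle.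

What did the calculation find? Counting starts at the first minimum, in gas-phase electronic energy. The answer is a 6.8 kcal/mol barrier. The barrier comes from one initial conformer. The forecast of 11.0 kcal/mol for the barrier came out 4.2 kcal/mol too high. And the end of the step? End minus start comes to -0.4 kcal/mol, and the two count as level. The electronic energies hold no zero-point energy, and a hydrogen moves in this step.

Where does the hydrogen stand on its way across? C2-H5 passes from 1.61 Å at the top of the barrier to 1.16 Å in the final form. For C2-H5 in the transition state the guess was 1.75 Å, 0.14 Å too long. At the top of the barrier Co5-H5 is 1.50 Å; it is 1.46 Å in the starting form and 1.74 Å in the final form. On Co5-H5 in the transition state the forecaster offered 1.53 Å, which is 0.03 Å too long. What of the carbon that receives it? Co5-C2 moves from 2.06 Å in the starting form to 2.10 Å at the top of the barrier and to 2.20 Å in the final form. And the alkene itself? C1-C2 moves from 1.39 Å through 1.41 Å at the top of the barrier to 1.50 Å. Co5-C1 goes from 2.08 Å at the top of the barrier to 1.98 Å in the final form. What of the carbon monoxide C3? Co5-C3 passes from 1.84 Å through 1.79 Å at the top of the barrier to 1.77 Å. How does the moving hydrogen sit at the saddle? At the top of the barrier the angle Co5-H5-C2 comes to 85°, and at the top of the barrier the angle C1-Co5-H5 comes to 84°. The alkene starts turned across the bond from Co5 to H5 and has not fully lined up at the saddle point. Where does H5 finish? At the end H5 and C2 are held by Co5 in an agostic contact that is not drawn.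

What was left out? Forms with the ligands rearranged were not computed. No other reactive group of the molecule was examined. Only this one step of the cycle was computed. Which carbon ends on cobalt was set by the drawing and not found by the calculation.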